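Exam question: through what transition state does the step `C1CC1[C:3]#[N+:7][O-:8].FC(F)(F)[N:2]=[CH2:1]>>FC(F)(F)[N:2]1[C:3](C2CC2)=[N:7][O:8][CH2:1]1` pass, and how high is its barrier?

The answer starts at the frontier orbitals, and partner A is `[O-:8][N+:7]#[C:3]C1CC1`, which bears C3, N7 and O8, and partner B is `[CH2:1]=[N:2]C(F)(F)F`, which bears C1 and N2. The calculation places the HOMO of partner A at -6.5 eV at B3LYP-D3(BJ)/def2-SVP and the LUMO of partner A at 0.4 eV at B3LYP-D3(BJ)/def2-SVP. Next to them stand the HOMO of partner B at -8.4 eV at B3LYP-D3(BJ)/def2-SVP and the LUMO of partner B at -1.7 eV at B3LYP-D3(BJ)/def2-SVP. Which filled orbital faces the closer empty one? The gap from the HOMO of partner A to the LUMO of partner B at B3LYP-D3(BJ)/def2-SVP, 4.9 eV, is smaller than the gap from the HOMO of partner B to the LUMO of partner A at B3LYP-D3(BJ)/def2-SVP, 8.8 eV.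

The step drawn here, read from left to right, is a 1,3-dipolar cycloaddition of a nitrile oxide to an imine.

Read off the drawing, two bonds form, C3-N2 and O8-C1, and the product is a five-membered ring. N2-C1 drops to a single bond, and C3-N7 drops to a double bond. In partner A, C3 and N7 are joined by a triple bond, N7 bears the formal positive charge and O8 the formal negative one. C3 carries the cyclopropyl group and N2 carries the trifluoromethyl group. This leaves five questions: how long are the new bonds at the saddle point, how far has each come, which partner gives electrons, what does bending each partner cost, and how high is the barrier?

The saddle point shows 2.15 Å for C3-N2 and 2.05 Å for O8-C1 at the transition state. The product has C3-N2 measuring 1.41 Å at the product end of the path and O8-C1 measuring 1.41 Å.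

How far has each bond come? The charges are IAO charges and the bond orders are of Wiberg's kind, in the IAO basis, at B3LYP-D3(BJ)/def2-SVP. The optimised structure carries C3-N2 with a bond order of 0.28 at the transition state and O8-C1 with a bond order of 0.35. C3-N2 has made 26% of its change in bond order, and O8-C1 has made 34% of its change in bond order. The bonds present in the partners stand at C3-N7 with a bond order of 2.13, N2-C1 with a bond order of 1.56 and O8-N7 with a bond order of 1.33.

Where on the path does this point lie? The saddle point is early, and the path has a single stage. Along the path O8-C1 and C3-N2 change together.

Which partner gives electrons? Partner A has given up 0.10 e of charge at the transition state, and partner B has taken up 0.10 e of charge at the transition state.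

What does it cost to bend each partner into shape? What follows is electronic energy at ωB97M-V/def2-TZVP on geometries from B3LYP-D3(BJ)/def2-SVP in the gas phase, with each barrier counted from the separated molecules, wherever nothing else is named. The electronic distortion energy of partner B at B3LYP-D3(BJ)/def2-SVP in the gas phase, 5.9 kcal/mol, is smaller than that of partner A, 20.9 kcal/mol. Against that stands an electronic interaction energy of -23.2 kcal/mol between the two distorted partners at the transition state at B3LYP-D3(BJ)/def2-SVP in the gas phase. The 20.9 kcal/mol of electronic energy to distort partner A, the 5.9 kcal/mol of electronic energy to distort partner B and the electronic interaction energy of -23.2 kcal/mol between them add up to the barrier of 3.6 kcal/mol in electronic energy above the separated molecules at B3LYP-D3(BJ)/def2-SVP in the gas phase.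

How high is the climb on the energies named first? The calculation puts the step at a 6.5 kcal/mol barrier in electronic energy above the separated molecules at ωB97M-V/def2-TZVP//B3LYP-D3(BJ)/def2-SVP in the gas phase.

Where does the step end? It ends with a reaction energy of -45.8 kcal/mol in electronic energy between the separate, relaxed molecules of the two sides at ωB97M-V/def2-TZVP//B3LYP-D3(BJ)/def2-SVP in the gas phase.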